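Take the structures as drawn: `c1cc(ccc1-c1c2c(ccc(c2)Cl)[nH:3][c:2](=[O:7])c1-c1onc(C)c1)OC.C[OH:9]>>o1c(-c2c(c3c(ccc(Cl)c3)[n:3][c:2]2[OH:7])-c2ccc(OC)cc2)cc(n1)C.C[OH:9]`. The substrate has a carbonyl group in its ring: O7 sits on C2, and the next ring atom, N3, carries H3. N3 is also bonded to a carbon of the benzene ring that bears the chlorine. On the other side of C2 stands a ring carbon carrying a five-membered ring with one nitrogen, one oxygen and a methyl group, and the carbon beyond that bears the methoxyphenyl group. The methanol brings O9 with H9 on it.

The step is a proton shift from a nitrogen to the oxygen of the carbonyl group beside it, with methanol carrying the proton.

Comparing the two sides, O7-H9 and H3-O9 form, N3-H3 and H9-O9 break, and C2-O7 becomes single. So H9 ends on the carbonyl oxygen and H3 ends on the methanol oxygen, and the product has a hydroxyl group on C2 and a bare N3.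

What do N3-H3 and H9-O9 look like in the reactant? The reactant has N3-H3 at 1.02 Å at the path's start and an H9-O9 distance of 0.98 Å at the path's start. Do the new bonds differ from each other at the saddle point? O7-H9 at the saddle, 1.21 Å, and H3-O9, 1.23 Å, are about the same. The saddle point also shows N3-H3 measuring 1.26 Å in the transition state and an H9-O9 distance of 1.21 Å in the transition state. The product has O7-H9 of length 0.99 Å at the product end of the path and an H3-O9 distance of 0.98 Å at the end of the path.

For the next question, Wiberg bond orders were taken from GFN2-xTB. How much of each bond is there at the transition state? On H9, the saddle point has O7-H9 with a bond order of 0.41 at the saddle point beside H9-O9 with a bond order of 0.43. On H3, it has N3-H3 with a bond order of 0.44 beside H3-O9 with a bond order of 0.43. And what of the carbonyl bond, drawn double on one side and single on the other? The computation finds C2-O7 with a bond order of 1.35.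

What is the barrier, and where does the step finish? For the energies, values are gas-phase free energy (1 atm, 298 K, low modes after Grimme), counted from the complex of both partners. Both geometries and energies stem from OrbMol v2, a neural network potential. The potential imitates ωB97M-V/def2-TZVPD. A small network taught on like steps at the potential's target DFT level adjusted the electronic energies and left the geometries unchanged. The shift comes with a 13.5 kcal/mol barrier in the calculation. For the two sides of the step, the optimised structures give a 3.7 kcal/mol reaction energy, between the path's two minima, the products staying together as one complex. A single arrangement and conformer of the partners was followed, and a lower one is not ruled out. The thermal terms come from the uncorrected potential.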